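`C/[C:2](C(=O)O)=[CH:8]\[CH:5](C)[CH:3]=O`

Four atoms, C2, C8, C5 and C3, make up the ring in which the bonds change at the saddle point. The step is `C/[C:2](C(=O)O)=[CH:8]\[CH:5](C)[CH:3]=O>>C[C:2](C(=O)O)([CH:3]=O)/[CH:8]=[CH:5]/C`. In the reactant `C/[C:2](C(=O)O)=[CH:8]\[CH:5](C)[CH:3]=O`, C3 is the carbon of the formyl group and is bonded to C5, which also carries a methyl group and a hydrogen. C5 is joined to C8, and C8 is joined by a double bond to C2, the carbon that bears a methyl group and the carboxylic acid group. In the product `C[C:2](C(=O)O)([CH:3]=O)/[CH:8]=[CH:5]/C`, the formyl group stands on C2, at the other end of the three-carbon unit.

The drawn structures fix what has to happen. The bond C5-C3 breaks and the bond C2-C3 forms, so the formyl carbon passes from one end of the unit to the other. Along with this, C2-C8 drops to a single bond and C5-C8 rises to a double bond. The carbon-oxygen double bond of the formyl group, the acid group and both methyl groups are drawn alike on both sides of the arrow.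

Reactant and product hold the same kinds of bond, one carbon-carbon double bond and two carbonyl groups each. What stays open is how high the saddle point lies, and what the barrier comes to when other levels are applied to the same set of optimised structures. An energy needs a convention: the level is B3LYP-D3(BJ)/def2-SVP in the gas phase and the energies are given in electronic energy, unless something else is named; a barrier is counted from the minimum at the reactant end of the path.

For the height of the climb, with the saddle point and the minima on both sides kept as optimised at B3LYP-D3(BJ)/def2-SVP, the barrier in electronic energy above the minimum at the reactant end of the path in the gas phase comes to 48.3 kcal/mol at B3LYP-D3(BJ)/def2-SVP, 49.4 kcal/mol at B3LYP/def2-SVP and 52.4 kcal/mol at ωB97M-V/def2-TZVP.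

The reaction energies are a separate matter. The geometry's own level yields a reaction energy of -1.4 kcal/mol in electronic energy between the minima at the two ends of the path at B3LYP-D3(BJ)/def2-SVP in the gas phase. The single points then supply a reaction energy of -0.4 kcal/mol in electronic energy between the minima at the two ends of the path at B3LYP/def2-SVP//B3LYP-D3(BJ)/def2-SVP in the gas phase and a reaction energy of -1.1 kcal/mol in electronic energy between the minima at the two ends of the path at ωB97M-V/def2-TZVP//B3LYP-D3(BJ)/def2-SVP in the gas phase.

How far does each barrier stand from that of the geometry's own level? For the dispersion term, at B3LYP-D3(BJ)/def2-SVP, in electronic energy, the D3(BJ) dispersion term lowers the barrier, counted from the minimum at the reactant end of the path, by 1.1 kcal/mol. For the remaining level, going from B3LYP-D3(BJ)/def2-SVP to ωB97M-V/def2-TZVP//B3LYP-D3(BJ)/def2-SVP, in electronic energy in the gas phase, raises the barrier, counted from the minimum at the reactant end of the path, by 4.1 kcal/mol.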